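`[CH2:5]=[NH+:6][CH2-:9].COc1ccccc1[C:4]#[C:3]C`

Five atoms make up the ring in which the bonds change: C5, N6 and C9 from one partner, C3 and C4 from the other. A sceptic checks that claim against the drawing, label by label: `[CH2:5]=[NH+:6][CH2-:9].COc1ccccc1[C:4]#[C:3]C>>COc1ccccc1[C:4]1=[C:3](C)[CH2:5][NH:6][CH2:9]1`.

As drawn, from left to right, this step is a 1,3-dipolar cycloaddition of an azomethine ylide to an alkyne.

Start on the left. C5 is a methylene end, joined to N6 by a double bond. N6 bears a hydrogen and a positive formal charge. C9 is a second methylene end, joined to N6 by a single bond and bearing a negative formal charge. The other partner holds its reacting carbons in a triple bond, C3-C4. C3 bears a methyl group. C4 bears a benzene ring, and that ring carries a methoxy group on the carbon next to the one joined to C4.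

Now the right side, with the same suspicion. C5 is bonded to C3, and C9 is bonded to C4: two bonds form, C5-C3 and C9-C4. C5 and C9 both stay attached to N6, so a ring of five members closes, running C3, C4, C9, N6, C5. C3-C4 is drawn as a double bond in that ring, where the left side has a triple bond. C5-N6 drops to a single bond. The formal charges on N6 and C9 are gone. The methyl group stays on C3, and the benzene ring stays on C4. A drawing says where the atoms end up. It is silent on the cost.

Any number needs its terms stated plainly. Energies are given in electronic energy at B3LYP-D3(BJ)/def2-SVP in the gas phase and a barrier is counted from the complex of the two partners, unless something else is named, and by bond order is meant the Wiberg bond order in the IAO basis, by charge the IAO charge.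

The path has a single stage. Where on that path does the transition state lie? The transition state is reached at 28% of the stretch of the path in which the bonds change. Per cent of a stretch is one yardstick; what do the bond orders say of its position? The two forming bonds have made 20% of their change in bond order at the transition state, on average: by that measure (under 40% early, over 60% late) it is early; where it lies on the way, in per cent of the stretch, is another measure.

A sceptic wants the atoms themselves. What lengths and bond orders do C5-C3 and C9-C4 have at that place? At 28% of the stretch of the path in which the bonds change, the electronic energy at B3LYP-D3(BJ)/def2-SVP in the gas phase is 4.8 kcal/mol above the complex of the two partners, with C5-C3 at 2.39 Å (bond order 0.24), C9-C4 at 2.59 Å (0.17).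

How high is the climb to that point? The calculation finds a barrier that comes to 4.8 kcal/mol in electronic energy above the complex of the two partners at B3LYP-D3(BJ)/def2-SVP in the gas phase. Beside it stands a barrier that comes to 6.1 kcal/mol in electronic energy above the complex of the two partners at ωB97M-V/def2-TZVP//B3LYP-D3(BJ)/def2-SVP in the gas phase.

Past the top, the same two labels deserve a second look. What lengths and bond orders do C5-C3 and C9-C4 reach further on? At 76% of the stretch of the path in which the bonds change, the electronic energy at B3LYP-D3(BJ)/def2-SVP in the gas phase is 29.0 kcal/mol below the complex of the two partners, with C5-C3 at 1.72 Å (bond order 0.87), C9-C4 at 2.02 Å (0.71).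

At 76% of that stretch the path is not yet at its end: the energy there lies 45.9 kcal/mol above the minimum at the product end of the path. For the step as drawn, the calculation gives a reaction energy that comes to -74.9 kcal/mol in electronic energy between the minima at the two ends of the path at B3LYP-D3(BJ)/def2-SVP in the gas phase.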